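Two bonds have to form and one has to break in `C[C:8]#[C:3]C.COc1cccc([S:5][OH:4])c1>>COc1cccc([S@:5](/[C:3](C)=[CH:8]/C)=[O:4])c1`: C8-H4 and C3-S5 form, and O4-H4 breaks. As drawn, from left to right, this step is a syn addition of a sulfenic acid to an alkyne over five centres, giving the vinyl sulfoxide. What are you starting from? On one side you have the alkyne `C[C:8]#[C:3]C`, whose triple bond runs between C8 and C3, with one methyl group on each of these two carbons. On the other side stands the sulfenic acid `COc1cccc([S:5][OH:4])c1`: S5 sits on a six-membered benzene ring and bears O4, and O4 bears H4. Where is the methoxy group? It sits on that ring, meta to S5. And what is new in the product? C8 and C3 are now joined by a double bond; C3 carries S5 beside its methyl group, and C8 carries the former H4 beside its methyl group. S5 now holds three groups, the ring, C3 and O4, and you see O4 drawn with a double bond to S5. The drawing also gives S5 one defined configuration. Barriers from the separated molecules, in electronic energy, in the gas phase, on geometries optimised at B3LYP-D3(BJ)/def2-SVP. This step's barrier is 9.5 kcal/mol at B3LYP-D3(BJ)/def2-SVP and 15.6 kcal/mol at ωB97M-V/def2-TZVP: it moves by +6.1 kcal/mol. Computed alike, 338 steps of its class show a median move of +6.1 kcal/mol; eight of ten moves range from +5.4 kcal/mol to +6.8 kcal/mol: this step lies inside that span. Add the class's median to a barrier at B3LYP-D3(BJ)/def2-SVP: in eight of ten or more of these steps the sum lay within 0.7 kcal/mol of the barrier at ωB97M-V/def2-TZVP; on a next step of the class allow for as much. If nothing is added, this step's barrier at B3LYP-D3(BJ)/def2-SVP is 6.1 kcal/mol off the one at ωB97M-V/def2-TZVP; after the median is added the sum, 15.6 kcal/mol, stands 0.0 kcal/mol away, within the allowance. The 338 steps counted include this step.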